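Start with what sits on the ring atoms of `C[C@H:6]1[CH2:8][C:2](c2ccc([N+](=O)[O-])cc2)=[N:4]1`. C2 carries a benzene ring with a nitro group at the para position, opposite the point of attachment, and C2 is joined to N4 by the double bond of the ring. C6 carries a methyl group and one hydrogen, and it is drawn as a stereocentre with a defined configuration. C8 is a plain methylene carbon with two hydrogens, and it links C2 and C6. N4 bears no group at all; its two neighbours in the ring are C2 and C6.

The molecule has two rings. One is the benzene ring. The other is a four-membered ring of three carbons and one nitrogen, and that is the ring that reacts.

Here is what happens at the reacting atoms, as drawn. C8-C6 breaks, and the four-membered ring opens. In the same step, C8-C2 rises to a double bond, N4-C6 rises to a double bond, and C2-N4 drops to a single bond. No atom picks up a new neighbour.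

The product is the open chain `[CH2:8]=[C:2](/[N:4]=[CH:6]\C)c1ccc([N+](=O)[O-])cc1`. Each group can be followed into it. The methyl group stays on C6, and C6 keeps its one hydrogen, but C6 is no longer a stereocentre. The new double bond at C6 has a defined geometry of its own, drawn with the methyl group and C2 on the same side. N4 still bears no group and now stands in the middle of the chain. The nitrophenyl group stays on C2, and the nitro group takes no part in any bond change. C8 keeps its two hydrogens and becomes the methylene end of the chain.

A card of this reaction's class is counted over 35 reactions that we have computed ourselves, each with a path that joins its two ends; each is, as drawn, a four-electron ring opening of a 1-azetine; all of them are computed here along the path that forms the new stereogenic double bond in the (Z) form, start from a 2-methoxy-1-azetine with a group at position 4, a 2-phenyl-1-azetine with a group at position 4, a 4-methyl-1-azetine with a group at position 2 or a 1-azetine with a group at position 3, and have 11 to 15 non-hydrogen atoms in all. A barrier counts from the minimum at the reactant end of the path; all energies are electronic, at ωB97M-V/def2-TZVP//B3LYP-D3(BJ)/def2-SVP in the gas phase. On the card the middle eight tenths of the barriers run from 37.4 kcal/mol to 43.8 kcal/mol, around a median of 41.9 kcal/mol. With each member left out in turn, the median of the others misses its barrier by 1.8 kcal/mol on the mean and comes within two kcal/mol for 69% of them. Left out in its turn, this reaction is given 42.0 kcal/mol. Calculated, the barrier is 41.5 kcal/mol. That lies inside the span of the card's middle eight tenths. The estimate came out 0.5 kcal/mol too high, a miss smaller than the card's mean error of 1.8 kcal/mol. At the saddle point, C8-C6 measures 2.15 Å to 2.23 Å in eight of ten of the card's reactions, 2.16 Å by the card's estimate and 2.16 Å in the calculation. By how far its bonds have changed, this is a central transition state.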